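`C[C:1]([CH:8]=[CH2:3])=[CH2:9].C1CC1[CH:6]=[O:5]>>C[C:1]1=[CH:8][CH2:3][C@@H:6](C2CC2)[O:5][CH2:9]1`

`N#C[C:1]([CH:8]=[CH2:3])=[CH2:9].C1CC1[CH:6]=[O:5]>>N#C[C:1]1=[CH:8][CH2:3][C@@H:6](C2CC2)[O:5][CH2:9]1`

The pair shown is made of two reactions of a single class: from left to right as drawn, a hetero-Diels-Alder reaction of a diene with a heterodienophile each time.

The one change between the two structures is the group on C1: a methyl group in the methyl member, a cyano group in the cyano member. On the left-hand side of each reaction stand two molecules. One is the diene, with its double bonds C3-C8 and C1-C9 joined through C8-C1 and the changed group on C1. The other is an aldehyde, whose carbon C6 carries a cyclopropyl ring and a double bond to O5. On the right-hand side stands one molecule, a six-membered ring of C1, C8, C3, C6, O5 and C9. The bond changes are the same in both members. Two bonds are new: C3-C6 forms and C9-O5 forms. C3-C8 drops to a single bond, C1-C9 drops to a single bond, and C6-O5 drops to a single bond. C8-C1 rises to a double bond. On each side the changed group sits directly on C1, itself an atom of C8-C1 and C1-C9. C1 is next to C9, one end of the new bond C9-O5; C3-C6 lies further off.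

Reaction energies are ranked with their signs, the more negative being the lower, and not ranked at 1.0 kcal/mol or less apart; either member's reaction energy is a difference between the separate, relaxed molecules of the two sides: right-hand side less left-hand side; structures are not part of the comparison: reactants and products are those of B3LYP-D3(BJ)/def2-SVP, and so are the harmonic frequencies; the four reaction energies are computed at B3LYP-D3(BJ)/def2-SVP for the gas phase; in the free energies the temperature is 298.15 K and each molecule is an ideal gas at 1 atm; where two molecules become one, the free motion of two is traded for vibration in one, and the entropy so lost puts the reaction energy in free energy above the electronic one.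

The methyl member's reaction energy in electronic energy amounts to -23.6 kcal/mol, the cyano member's to -25.1 kcal/mol: a difference of 1.5 kcal/mol, and the cyano member lies lower.

The reaction energies in free energy are -5.4 kcal/mol (the methyl member) and -6.6 kcal/mol (the cyano member); the difference comes to 1.2 kcal/mol, and the lower value belongs to the cyano member.

Subtracting the methyl member's reaction energy from the cyano member's gives the energy of a formal exchange: the cyano member's reaction forwards, the methyl member's backwards.

The step from electronic energy to free energy changes the reaction energy of the methyl member by +18.2 kcal/mol and that of the cyano member by +18.5 kcal/mol; the difference was -1.5 kcal/mol and becomes -1.2 kcal/mol: a change of 0.3 kcal/mol.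

For 479 pairs from 470 reactions of the class, 0.3 kcal/mol is the median size of a difference's change, 18.9 kcal/mol that of a reaction energy's shift; in eight pairs out of ten the change is 0.7 kcal/mol or less; of 337 pairs with a lower member in electronic energy, that member is still the lower in free energy in 317, the other one in none, and the call is too close in 20; this pair was itself counted.

For one more pair from the class, estimate the difference in free energy by the one in electronic energy; eight times out of ten the two lie within 0.7 kcal/mol; the lower member stays the lower in 317 of 337 pairs that can be ranked; for a single reaction energy the median shift is 18.9 kcal/mol, two times the difference's 0.3 kcal/mol or more; the accuracy of the harmonic treatment is not what these counts test.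

Carried over unchanged, this pair's difference would be off by 0.3 kcal/mol, within the 0.7 kcal/mol allowed; the ranking is the same both times: the cyano member lies lower in electronic energy and in free energy.

How often such an estimate holds was counted on some computed cases of the class; for further cases it may hold less often.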